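I take the step as drawn: `[H]/N=[CH:6]/[N+:1](=[C:7](C)C)[C-:4](C)C>>[H]/N=[CH:6]/[C:7](C)(C)[N:1]=[C:4](C)C`. C7-C6 has to form. C6-N1 has to break. C4-N1 rises to a double bond, and C7-N1 drops to a single bond.

Now I read the atoms around those bonds. In the reactant, N1 is joined to three carbons: C6, C7 and C4. N1 carries the formal plus charge. C4 carries the formal minus charge. C4 and C7 each bear two methyl groups. C6 carries a hydrogen and a double bond to a nitrogen that bears its own hydrogen. In the product, C6 is bonded to C7. C7 now holds C6, N1 and its two methyl groups. N1 has two neighbours, C7 and C4, and the formal charges are gone. So C6 moves from N1 to the neighbouring C7. I commit to that picture of the step.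

The saddle point and the minima on both sides were optimised at B3LYP-D3(BJ)/def2-SVP. Then M06-2X/def2-TZVP and ωB97M-V/def2-TZVP come in as single points on those same structures. That leaves me three questions. How high is the barrier to moving C6? How far does that number differ from level to level? What does the reaction energy come to at each level?

I fix my counting now: barriers are counted from the minimum at the reactant end of the path; unless something else is named they are given in electronic energy, in the gas phase, at B3LYP-D3(BJ)/def2-SVP.

I take the shifts one level at a time. In electronic energy in the gas phase, the change from B3LYP-D3(BJ)/def2-SVP to M06-2X/def2-TZVP//B3LYP-D3(BJ)/def2-SVP lowers the barrier, counted from the minimum at the reactant end of the path, by 3.5 kcal/mol. I go on to the next name on my list. In electronic energy in the gas phase, the change from B3LYP-D3(BJ)/def2-SVP to ωB97M-V/def2-TZVP//B3LYP-D3(BJ)/def2-SVP lowers the barrier, counted from the minimum at the reactant end of the path, by 3.2 kcal/mol.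

With the shifts written down, I turn to the barriers themselves, starting from the geometry's own level. With the saddle point and the minima on both sides kept as optimised at B3LYP-D3(BJ)/def2-SVP, the barrier in electronic energy above the minimum at the reactant end of the path in the gas phase comes to 14.6 kcal/mol at B3LYP-D3(BJ)/def2-SVP, 11.1 kcal/mol at M06-2X/def2-TZVP and 11.4 kcal/mol at ωB97M-V/def2-TZVP.

Now the two ends of the path, for my last question. For this step the calculation arrives at a reaction energy in electronic energy between the minima at the two ends of the path at B3LYP-D3(BJ)/def2-SVP in the gas phase that comes to -40.3 kcal/mol. Next comes a reaction energy in electronic energy between the minima at the two ends of the path at M06-2X/def2-TZVP//B3LYP-D3(BJ)/def2-SVP in the gas phase that comes to -46.9 kcal/mol. I close with a reaction energy in electronic energy between the minima at the two ends of the path at ωB97M-V/def2-TZVP//B3LYP-D3(BJ)/def2-SVP in the gas phase that comes to -50.0 kcal/mol.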